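`CCOC(=O)[C:3](/[CH:9]=[CH:2]\[CH:4]=[CH:6]\C)=[C:7]=O`

How high is the barrier of the step below, and how does that number depend on the kind of energy quoted?

C3 carries the ester group and is also the inner carbon of a ketene, whose outer carbon C7 is double-bonded to both C3 and oxygen. C3 further carries a chain of four carbons, C9, C2, C4 and C6. This chain has two double bonds, one from C9 to C2 and one from C4 to C6, joined by the single bond C2-C4. C6, at the end of the chain, bears a methyl group and one hydrogen. The reaction as drawn is `CCOC(=O)[C:3](/[CH:9]=[CH:2]\[CH:4]=[CH:6]\C)=[C:7]=O>>CCOC(=O)[C:3]1=[CH:9][CH:2]=[CH:4][C@@H:6](C)[C:7]1=O`. C7-C6 forms. The product contains a six-membered ring. In the drawn product, C3-C9 and C2-C4 rise to double bonds, whereas C7-C3, C9-C2 and C4-C6 drop to single bonds.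

As drawn, from left to right, this step is a six-electron ring closure of a dienylketene to a cyclohexa-2,4-dienone.

Two questions are open: how high is the saddle point, and what happens to the number as each correction enters? What follows is electronic energy at ωB97M-V/def2-TZVP on geometries from B3LYP-D3(BJ)/def2-SVP in the gas phase wherever nothing else is named, with each barrier counted from the reactant at its lowest located minimum. The calculation finds a barrier of 12.7 kcal/mol in electronic energy above the reactant at its lowest located minimum at ωB97M-V/def2-TZVP//B3LYP-D3(BJ)/def2-SVP in the gas phase.

What does the vibrational ground state contribute? With zero-point energy included, the step has a barrier of 12.5 kcal/mol in electronic energy with zero-point energy above the reactant at its lowest located minimum at ωB97M-V/def2-TZVP//B3LYP-D3(BJ)/def2-SVP in the gas phase. At the geometry level, going from electronic energy to electronic energy with zero-point energy at B3LYP-D3(BJ)/def2-SVP in the gas phase moves the barrier, counted from the reactant at its lowest located minimum, by 0.2 kcal/mol, which counts as about the same.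

Where does the enthalpy place the saddle point? This kind of energy gives a barrier of 11.7 kcal/mol in enthalpy above the reactant at its lowest located minimum at ωB97M-V/def2-TZVP//B3LYP-D3(BJ)/def2-SVP in the gas phase.

And the free energy? Its harmonic form gives a barrier of 14.9 kcal/mol in free energy (harmonic, 1 atm) above the reactant at its lowest located minimum at ωB97M-V/def2-TZVP//B3LYP-D3(BJ)/def2-SVP in the gas phase. At the geometry level, going from electronic energy to free energy (harmonic, 1 atm) at B3LYP-D3(BJ)/def2-SVP in the gas phase raises the barrier, counted from the reactant at its lowest located minimum, by 2.2 kcal/mol.

The treatment of low modes after Grimme places the entropy of each vibration between that of a harmonic oscillator and that of a free rotor, closer to the rotor the softer the vibration, and keeps zero-point energy and enthalpy harmonic. This treatment yields a barrier of 14.0 kcal/mol in free energy (low modes after Grimme, 1 atm) above the reactant at its lowest located minimum at ωB97M-V/def2-TZVP//B3LYP-D3(BJ)/def2-SVP in the gas phase. Seen at the geometry level, going from electronic energy to free energy (low modes after Grimme, 1 atm) at B3LYP-D3(BJ)/def2-SVP in the gas phase raises the barrier, counted from the reactant at its lowest located minimum, by 1.3 kcal/mol.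

The remaining choice is the standard state. The harmonic treatment then gives a barrier of 14.9 kcal/mol in free energy (harmonic, 1 M) above the reactant at its lowest located minimum at ωB97M-V/def2-TZVP//B3LYP-D3(BJ)/def2-SVP in the gas phase. The treatment after Grimme then gives a barrier of 14.0 kcal/mol in free energy (low modes after Grimme, 1 M) above the reactant at its lowest located minimum at ωB97M-V/def2-TZVP//B3LYP-D3(BJ)/def2-SVP in the gas phase.

Where does the step lead once the ring has closed? The step has a reaction energy of -21.2 kcal/mol in electronic energy between the minima at the two ends of the path at ωB97M-V/def2-TZVP//B3LYP-D3(BJ)/def2-SVP in the gas phase. The path shows a reaction energy of -20.4 kcal/mol in electronic energy between the minima at the two ends of the path at B3LYP-D3(BJ)/def2-SVP in the gas phase.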